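`COc1ccccc1[C:4]1=[CH:9][O:2][C:1]1(C)C`

Two methyl groups sit on C1 and an aryl ring sits on C4 in the reaction as drawn, `COc1ccccc1[C:4]1=[CH:9][O:2][C:1]1(C)C>>COc1ccccc1[C:4]([CH:9]=[O:2])=[C:1](C)C`. As drawn, from left to right, this step is a four-electron ring opening of a 2H-oxete. The aryl ring carries a methoxy group ortho to the ring carbon that is joined to C4. The reactant is a ring of four atoms, C1, O2, C9 and C4, with single bonds O2-C1, C4-C1 and O2-C9 and a double bond C9-C4. C9 bears one hydrogen, and C1 bears none. The oxygen O2 is the one heteroatom of the ring, and it links C9 to C1 as an ether oxygen. The product is an open-chain unsaturated aldehyde. In it, C4 carries the aryl ring, a formyl group made up of C9, its hydrogen and O2, and a double bond to C1. The bond that breaks is O2-C1, and no new bond joins two atoms that were unbonded in the reactant. O2-C9 rises to a double bond, and C4-C1 rises to a double bond. C9-C4 drops to a single bond. O2 is bonded to C9 alone in the product, as a carbonyl oxygen. By reaction energy is meant the difference between the reactant and the product, each at its lowest located minimum; both levels are run on one set of geometries, from B3LYP-D3(BJ)/def2-SVP; all energies are electronic energies in the gas phase. For this step the calculation gives a reaction energy of -18.2 kcal/mol at B3LYP-D3(BJ)/def2-SVP and of -15.8 kcal/mol at ωB97M-V/def2-TZVP; the shift is +2.4 kcal/mol. In this class, with 319 steps counted, the median shift is +4.3 kcal/mol and eight of ten fall between +2.6 kcal/mol and +5.8 kcal/mol; this step, one of those counted, lies under that span. As to a further step of the class, the estimate of the reaction energy at ωB97M-V/def2-TZVP is the value at B3LYP-D3(BJ)/def2-SVP plus 4.3 kcal/mol, allowing 1.7 kcal/mol, that span's farthest reach from its median; such a margin covers the move from one level to the other and says nothing of the error left at the second. For this step the rule yields -18.2 kcal/mol plus 4.3 kcal/mol, that is -13.9 kcal/mol, against -15.8 kcal/mol at ωB97M-V/def2-TZVP, 1.9 kcal/mol away, outside the margin.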